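The bonds to make and break in `C/[CH:5]=[CH:8]/[CH2:3][O:12][c:13]1[cH:9][cH:1][c:6]([N+](=O)[O-])[cH:7][cH:10]1>>C[C@@H:5]([CH:8]=[CH2:3])[C@@H:9]1[C:13](=[O:12])[CH:10]=[CH:7][C:6]([N+](=O)[O-])=[CH:1]1` are two: C9-C5 forms and O12-C3 breaks. Start from the left side. The reactant is a ring of six carbons with two groups on it: the nitro group on C6 and the ether oxygen O12 on C13, and those two ring carbons stand para to each other. C9 and C10 are the ring carbons next to C13, each with its hydrogen; C1 lies between C9 and C6, C7 between C10 and C6. From O12 the chain runs to the methylene carbon C3, then to C8, which is double-bonded to C5, and C5 carries the methyl group; that double bond is drawn trans.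

Now walk the atoms: C9 is bonded to C13, C13 to O12, O12 to C3, C3 to C8, C8 to C5. That is an open chain of six atoms with C5 and C9 as its ends, so the new bond joins the two ends while O12-C3, in the middle of the chain, breaks. Then do the bookkeeping along the chain. C13-O12 rises to a double bond and C9-C13 drops to a single bond. On the other side, C3-C8 rises to a double bond and C8-C5 drops to a single bond. At the saddle point these six atoms form a ring, a chair. The remaining changes lie outside that ring, among the ring carbons of the reactant: C9-C1 drops to a single bond, C1-C6 rises to a double bond, and C7-C10 rises to a double bond.

The right side shows the result. C9 is now a saturated ring carbon holding its hydrogen, the ketone carbon C13 and C5. The ring as drawn is a dienone with the nitro group still on C6. C5 carries the methyl group, a hydrogen and a vinyl group ending in C3, and C5 and C9 are both stereocentres as drawn.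

The question now: how high is the barrier to this reorganisation?

Each number in a solvent rests on single points at the gas-phase geometries, in electronic energy at B3LYP-D3(BJ)/def2-SVP, and is set against the gas phase; the barrier is counted from the minimum at the reactant end of the path; up to 0.5 kcal/mol counts as about the same. The calculation finds for this step a barrier of 34.5 kcal/mol in the gas phase. With the conductor-like model, acetonitrile lowers the barrier by 2.5 kcal/mol; toluene lowers it by 1.3 kcal/mol. C5 carries the methyl group in both structures as drawn. With SMD, acetonitrile lowers the barrier by 1.8 kcal/mol; toluene lowers it by 0.5 kcal/mol: the second counts as about the same as in the gas phase. For toluene SMD leaves the barrier 0.8 kcal/mol above the conductor-like model's, the larger of the two gaps between the models. O12 ends as the ketone oxygen on C13. Charges are IAO charges. The labelled atoms are the ring carbons C1, C6, C7, C9, C10 and C13, the ether oxygen O12 and the chain carbons C3, C8 and C5; at them C9-C5 forms, O12-C3 breaks, C13-O12, C3-C8, C1-C6 and C7-C10 rise to double bonds, and C9-C13, C8-C5 and C9-C1 drop to single bonds. The labelled atoms bear 0.19 e more charge, whatever its sign, at the transition state than at the reactant end of the path. Of every 100 steps computed alike whose labelled atoms bear over 0.10 e more charge, signs aside, at the transition state, acetonitrile in the conductor-like model lowers the barrier in 71, leaves it about the same in 20 and raises it in 9: this step is one of the 71 with the lower barrier; in SMD acetonitrile lowers this step's barrier.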